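Student: What happens when the allyl bromide meets this substrate, and what does it cost?

Tutor: How high is the barrier between the two sides of this drawing? Let us begin with the drawing itself: `[N:3]1(C[C@H]2C[C@@H]1CN2c1ccc(CNC(c2c(CC)nc3n2cc(cc3)Cl)=O)cc1)CC1CCCCC1.[CH2:1]([Br:4])C=C>>C=C[CH2:1][N@@+:3]1(CC2CCCCC2)C[C@H]2C[C@@H]1CN2c1ccc(CNC(=O)c2c(CC)nc3ccc(Cl)cn23)cc1.[Br-:4]`

The change drawn is a displacement of halide from an alkyl halide by a tertiary amine.

Now read the labels. N3 sits in the bridged ring system of the substrate and carries three carbons: a ring methylene, a bridgehead carbon and the methylene of the cyclohexylmethyl group. On the right of the arrow, N3 bears a fourth carbon and a formal positive charge. C1 is the methylene of the allyl bromide; it holds Br4 and stands next to the vinyl group. The substrate also has an amide, a chlorine-bearing fused ring system and a second ring nitrogen that carries the aryl ring, and no bond at any of these changes. Two bonds do change: N3-C1 forms, and C1-Br4 breaks. On the right, Br4 stands alone as bromide.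

That leaves some open questions. How long are N3-C1 and C1-Br4 in the transition structure? Which partner gives up charge there?

The optimised transition state has lengths of 1.97 Å for N3-C1 and 2.64 Å for C1-Br4 in the transition structure. Beside these stand C1-Br4 measuring 1.96 Å at the reactant end and N3-C1 measuring 1.52 Å in the path's last minimum.

To go beyond lengths, note that charges and Wiberg bond orders were taken from GFN2-xTB. In these terms the transition state has a bond order of 0.39 for N3-C1 at the saddle beside a bond order of 0.40 for C1-Br4.

And the charge? In the same picture, the substrate has given up charge at the saddle point, and the allyl bromide has taken up charge at the saddle point.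

Now back to your question of cost. A neural network potential named OrbMol v2 yielded geometries and energies. A word on the energy that comes next: gas-phase electronic energy is meant, counted from the separated molecules, save where noted. The calculation gives this step a 21.8 kcal/mol barrier. The path began from one initial conformer. The potential approximates ωB97M-V/def2-TZVPD.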